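The forecaster saw the two structures, the bonds that change and the level of the calculation, and it saw none of the computed numbers. The step reads `CCC[S:9][O:5][CH2:3][C:2]#[C:6]C(F)(F)F>>CCC[S@@:9](=[O:5])[C:6](C(F)(F)F)=[C:2]=[CH2:3]`. The step drawn here, read from left to right, is a [2,3]-sigmatropic rearrangement of a propargylic sulfenate to an allenyl sulfoxide. In the reactant, a propyl chain on S9 leads to O5, and O5 is joined to the methylene carbon C3. C3 is attached to C2, and C2 is triply bonded to C6, which bears the trifluoromethyl group. C6-S9 forms and C3-O5 breaks. The C6-C2 triple bond becomes a double bond, C2-C3 rises to a double bond, and O5-S9 gains double-bond character. The atoms S9, O5, C3, C2 and C6 make up a ring of five atoms at the transition state.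

The forecaster reasoned that electrons would shift around this loop in one event. It argued that such a pericyclic course should keep the barrier moderate. The trifluoromethyl group on C6 was thought to make that carbon more receptive to the sulfur lone pair, and it should help the barrier somewhat. The forecaster expected a large driving force from turning the sulfenate into a sulfoxide. It concluded that so strongly exothermic a step should pass through a transition state resembling the reactant. The forecaster pictured C3-O5 as only moderately stretched there, and it pictured C6-S9 as still long. It judged the transition state to be early.

The height of the climb comes up for examination next. Barriers are counted from the minimum at the reactant end of the path; unless something else is named they are given in electronic energy, in the gas phase, at ωB97M-V/def2-TZVP//B3LYP-D3(BJ)/def2-SVP. Keeping the structures of the saddle point and of the minima on both sides as B3LYP-D3(BJ)/def2-SVP gave them, the barrier in electronic energy above the minimum at the reactant end of the path in the gas phase is 18.2 kcal/mol at B3LYP-D3(BJ)/def2-SVP, 18.6 kcal/mol at B3LYP/6-31G(d), 20.9 kcal/mol at M06-2X/6-311+G(d,p), 16.2 kcal/mol at ωB97X-D/def2-TZVP and 15.5 kcal/mol at ωB97M-V/def2-TZVP. The blind forecast of 17.0 kcal/mol for the barrier in electronic energy above the minimum at the reactant end of the path at ωB97M-V/def2-TZVP//B3LYP-D3(BJ)/def2-SVP in the gas phase came out 1.5 kcal/mol too high, which counts as a hit. Across the whole step, the calculation gives a -5.9 kcal/mol reaction energy in electronic energy between the minima at the two ends of the path at ωB97M-V/def2-TZVP//B3LYP-D3(BJ)/def2-SVP in the gas phase.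

Attention then moves to the distances between the reacting atoms. The product structure has a C6-S9 distance of 1.86 Å at the product end of the path. The optimised saddle structure has a C6-S9 distance of 2.04 Å at the transition state. The forecast of 2.40 Å for C6-S9 came out 0.36 Å too long. The oxygen end of the ring starts from a C3-O5 distance of 1.42 Å at the reactant end of the path, and the computed geometry then shows a C3-O5 distance of 1.76 Å at the transition state. The forecast of 1.95 Å for C3-O5 came out 0.19 Å too long.

Electron distribution comes next. Charges are IAO charges and bond orders are Wiberg bond orders in the IAO basis, at B3LYP-D3(BJ)/def2-SVP. The two reacting bonds appear with a bond order of 0.60 for C6-S9 at the transition state and a bond order of 0.56 for C3-O5. The remaining bonds of the ring carry a bond order of 1.37 for C2-C3, a bond order of 2.12 for C6-C2 and a bond order of 1.06 for O5-S9. At the sulfur-oxygen link, the calculation starts with S9 with a charge of 0.31 e at the reactant end of the path and O5 with a charge of -0.49 e. The same link then shows S9 with a charge of 0.79 e at the transition state and O5 with a charge of -0.64 e.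

What remains is the course of the passage. The path runs in one stage, and along the path C6-S9 changes before C3-O5. The pair of reacting bonds has a synchronicity of 0.71 at the transition state. C6-S9 stands at 77% of its change in bond order at the transition state, and C3-O5 stands at 42% of its change in bond order. The two forming and breaking bonds have made 60% of their change in bond order on average. The blind forecast that the transition state would be early does not hold: this is a central transition state.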